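Take this step and ask which bonds have to be made and broken, atom label by atom label: `COC(=O)O[CH2:4][C:6](=O)[N:3]=[N+:7]=[N-:1]>>COC(=O)O[CH2:4][N:3]=[C:6]=O.[N:7]#[N:1]`. As drawn, from left to right, this step is a Curtius rearrangement. What is new on the right? You find one new bond, C4-N3. What is gone? C4-C6 and N3-N7 both break. Now read the molecules, side by side. On the left you have a single molecule, an acyl azide. C6 is its carbonyl carbon, bonded to C4 and to N3, and N3 opens the azide chain of N3, N7 and N1, with a formal plus charge on N7 and a formal minus charge on N1. What sits on C4? Two hydrogens and an oxygen, and that oxygen belongs to a methyl carbonate group. On the right you have two molecules. One is an isocyanate, in which N3 stands between C4 and C6. C6-N3, drawn as a single bond in the azide, rises to a double bond. The other is dinitrogen, made of N7 and N1. You see N7-N1 as a double bond on the left and as a triple bond on the right. Electronic energies in the gas phase are used throughout; reaction energies are differences between the separate, relaxed molecules of the two sides; both levels are run on one set of geometries, from B3LYP-D3(BJ)/def2-SVP. This step's reaction energy is -49.0 kcal/mol at B3LYP/def2-SVP and -46.6 kcal/mol at B3LYP-D3(BJ)/def2-SVP: the reaction energy shifts by +2.4 kcal/mol. In this class, with 224 steps counted, the median shift is +3.2 kcal/mol, with eight of ten between +2.4 kcal/mol and +3.8 kcal/mol; among those counted, this step lies at the lower end of that span. Given a further step of the class, its reaction energy at B3LYP/def2-SVP plus 3.2 kcal/mol stands for the one at B3LYP-D3(BJ)/def2-SVP, allowing 0.8 kcal/mol, as far as that span reaches from the median; such a margin covers the move from one level to the other and says nothing of the error left at the second. This step by the rule: -49.0 kcal/mol plus 3.2 kcal/mol comes to -45.8 kcal/mol; the value computed at B3LYP-D3(BJ)/def2-SVP is -46.6 kcal/mol, 0.8 kcal/mol away, inside the margin. This step's reaction energy is better taken from ωB97M-V/def2-TZVP, which on the same geometries gives -56.1 kcal/mol.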